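Faced with `CC(C)(C)[C:5]#[N+:4][S-:8].CS[CH:2]=[CH2:3]>>CS[C@@H:2]1[C:5](C(C)(C)C)=[N:4][S:8][CH2:3]1`, the forecaster pictured the linear unit at the left adding across the carbon-carbon double bond at the right. As drawn, from left to right, this step is a 1,3-dipolar cycloaddition of a nitrile sulfide to an alkene. Partner A is `CC(C)(C)[C:5]#[N+:4][S-:8]`, which bears N4, C5 and S8, and partner B is `[CH2:3]=[CH:2]SC`, which bears C2 and C3. In partner A the tert-butyl group is bonded to C5, N4 is the central atom and S8 is the other terminus. In partner B the methylthio group is bonded to C2, and C3 is the methylene end. The product, `CS[C@H:2]1[CH2:3][S:8][N:4]=[C:5]1C(C)(C)C`, is a five-membered ring. Two new bonds form in it, C5-C2 and S8-C3, and C2-C3 drops to a single bond. The ring keeps S8 joined to N4, and a carbon-nitrogen double bond remains between N4 and C5.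

The forecaster argued that a nitrile sulfide is a high-energy partner with little stabilization to give up, so the barrier should be low. It expected the tert-butyl group beside C5 to add some cost as the substituted carbon C2 came near. For the geometry of the transition state, the forecaster reasoned that carbon-carbon bonds form through shorter contacts than carbon-sulfur bonds. C5-C2 should therefore be the tighter contact. S8-C3 should stay the looser one, with the large sulfur atom and its longer final bond. The forecaster judged the step to be strongly exothermic. That should place the transition state early on the path, with both forming bonds still long against their product lengths.

The calculation describes the saddle point by a single imaginary frequency of 382i cm-1. Along the path the bonds change in one stage. For the new carbon-carbon bond the calculation has C5-C2 at 1.53 Å at the product end of the path and C5-C2 at 2.26 Å at the transition state. The forecast of 2.20 Å for C5-C2 was 0.06 Å too short, which counts as a hit. The carbon-sulfur bond has S8-C3 at 1.85 Å at the product end of the path and S8-C3 at 2.64 Å at the transition state. On this contact, the forecast of 2.60 Å for S8-C3 was 0.04 Å too short, which counts as a hit.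

How far have the bonds come at that point? The charges are IAO charges and the bond orders are of Wiberg's kind, in the IAO basis, at B3LYP-D3(BJ)/def2-SVP. The forming bonds carry a bond order of 0.30 for C5-C2 at the transition state and a bond order of 0.30 for S8-C3. The two bonds that begin as multiple bonds carry a bond order of 2.18 for C5-N4 and a bond order of 1.61 for C2-C3. C5-C2 has made 30% of its change in bond order, and S8-C3 has made 31% of its change in bond order. S8-C3 and C5-C2 are about equally far along at the transition state, with a synchronicity of 0.99 at the transition state. On average the two forming bonds stand at 30% of their change in bond order at the transition state. As to the place of the saddle point on the path, the blind forecast that the transition state would be early holds: the saddle point is early. As for charge between the partners, partner A has given up 0.03 e of charge at the transition state, and partner B has taken up 0.03 e of charge at the transition state. At the sulfur terminus the calculation pairs S8 with a charge of -0.16 e at the reactant end of the path and S8 with a charge of 0.02 e at the transition state.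

The energies remain. The level is ωB97M-V/def2-TZVP//B3LYP-D3(BJ)/def2-SVP in the gas phase and the energies are given in electronic energy, unless something else is named; a barrier is counted from the complex of the two partners. Partner A requires 16.3 kcal/mol of electronic energy to distort partner A into its transition-state shape at B3LYP-D3(BJ)/def2-SVP in the gas phase. Partner B requires 9.4 kcal/mol of electronic energy to distort partner B into its transition-state shape at B3LYP-D3(BJ)/def2-SVP in the gas phase. Set against these stands an electronic interaction energy of -20.6 kcal/mol between the two distorted partners at the transition state at B3LYP-D3(BJ)/def2-SVP in the gas phase. Over the whole step the calculation arrives at a reaction energy in electronic energy between the minima at the two ends of the path at ωB97M-V/def2-TZVP//B3LYP-D3(BJ)/def2-SVP in the gas phase that comes to -40.9 kcal/mol. Counted from the separated molecules, the crossing comes to a barrier of 5.2 kcal/mol in electronic energy above the separated molecules at B3LYP-D3(BJ)/def2-SVP in the gas phase. The crossing from the complex is a barrier of 18.2 kcal/mol in electronic energy above the complex of the two partners at ωB97M-V/def2-TZVP//B3LYP-D3(BJ)/def2-SVP in the gas phase. The blind forecast of 12.0 kcal/mol for the barrier in electronic energy above the complex of the two partners at ωB97M-V/def2-TZVP//B3LYP-D3(BJ)/def2-SVP in the gas phase was 6.2 kcal/mol too low.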